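`C[C:2](Cl)=[C:9]=O.CC[C:8](C)=[C:4]=O`

What has to happen to the bonds C2-C4, C9-C8, C2-C9 and C8-C4 in `C[C:2](Cl)=[C:9]=O.CC[C:8](C)=[C:4]=O>>CC[C@:8]1(C)[C:9](=O)[C@@:2](C)(Cl)[C:4]1=O`?

The step drawn here, read from left to right, is a [2+2] cycloaddition of two ketenes to a cyclobutane-1,3-dione.

Let us take the bonds one at a time. C2-C4 forms, and C9-C8 forms; these are the new bonds, and each joins an atom of one ketene to an atom of the other. C2-C9 drops to a single bond, and C8-C4 drops to a single bond.

Now look at the molecules on the left. In `C[C:2](Cl)=[C:9]=O`, C2 bears a methyl group and a chlorine atom, and C9 is the ketene carbon with the oxygen on it. In `CC[C:8](C)=[C:4]=O`, C8 bears a methyl group and an ethyl group, and C4 is the ketene carbon with the oxygen on it. Notice how the ends pair up: the chlorine-bearing C2 bonds to the oxygen-bearing C4, and the ethyl-bearing C8 bonds to the oxygen-bearing C9.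

The right side holds one molecule, `CC[C@:8]1(C)[C:9](=O)[C@@:2](C)(Cl)[C:4]1=O`, and its ring has four atoms. Going round it, C8 is joined to C9, C9 to C2, C2 to C4, and C4 back to C8. C9 and C4 are now ketone carbons of that ring. C2 and C8 are both drawn as stereocentres.

Geometries, harmonic frequencies and energies are all computed at B3LYP-D3(BJ)/def2-SVP in the gas phase; for both reaction energies the reactant side's energy is taken off the product side's: a difference between the separate, relaxed molecules of the two sides; the class is one in which two molecules become one; free energies are for ideal gases at 298.15 K, each species at 1 atm.

This step has an electronic reaction energy of -37.3 kcal/mol; in free energy it stands at -20.2 kcal/mol: a correction of +17.1 kcal/mol.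

The entropy term alone comes to +14.9 kcal/mol: the product is one molecule where two moved and turned freely, and that motion is now vibration; the remaining +2.2 kcal/mol of the correction comes from zero-point energy and thermal enthalpy.

For the 22,021 computed steps of whatever class in which two molecules become one, the largest with 28 non-hydrogen atoms, around a median of +18.1 kcal/mol, four in five of the corrections lie from +16.1 kcal/mol to +19.7 kcal/mol; so a step of no known class is estimated by its electronic reaction energy plus 18.1 kcal/mol, with 2.0 kcal/mol as the margin. That margin comes from the classes counted, most of them cycloadditions, and does not hold for every class: many steps that join two molecules add only about 15 kcal/mol.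

Within the class, over 52 counted steps, the correction has its median at +16.6 kcal/mol; +15.8 kcal/mol to +17.3 kcal/mol holds four of five; this step lies inside that range.

The finer rule puts the reaction energy in free energy of a further step of the class at its electronic reaction energy plus 16.6 kcal/mol, margin 0.8 kcal/mol (how far that range reaches from its median); both margins are on the correction between the two kinds of energy, neither on the level's own error.

This step by the coarser rule: -19.2 kcal/mol, against -20.2 kcal/mol from the calculation, a gap of 1.0 kcal/mol, inside that rule's margin of 2.0 kcal/mol.

With the class known, -37.3 kcal/mol plus 16.6 kcal/mol comes to -20.7 kcal/mol, which leaves 0.5 kcal/mol to the computed -20.2 kcal/mol, inside the class's margin of 0.8 kcal/mol; the nearer estimate is the class's.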